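`C/[N+:3]([CH2-:7])=[CH:2]\c1ccc([N+](=O)[O-])cc1.C[C:5]#[CH:4]>>C[N:3]1[CH2:7][C:5](C)=[CH:4][C@H:2]1c1ccc([N+](=O)[O-])cc1`

`C/[N+:3]([CH2-:7])=[CH:2]\c1ccc([N+](=O)[O-])cc1.FC(F)(F)[C:5]#[CH:4]>>C[N:3]1[CH2:7][C:5](C(F)(F)F)=[CH:4][C@@H:2]1c1ccc([N+](=O)[O-])cc1`

The pair shown is made of two reactions of a single class: each time, from left to right as drawn, a 1,3-dipolar cycloaddition of an azomethine ylide to an alkyne.

Both reactions begin from one and the same azomethine ylide, `[CH2-:7]/[N+:3](C)=[CH:2]/c1ccc([N+](=O)[O-])cc1`: N3 carries a formal positive charge, C7 is a methylene end with a formal negative charge, and C2, double-bonded to N3, carries the nitrophenyl ring. Beside it on the left-hand side stands a terminal alkyne with hydrogen on C4: `[CH:4]#[C:5]C` in the methyl member, `[CH:4]#[C:5]C(F)(F)F` in the trifluoromethyl member. The right-hand side of each reaction is one molecule with a five-membered ring of N3, C2, C4, C5 and C7: `C[C:5]1=[CH:4][C@@H:2](c2ccc([N+](=O)[O-])cc2)[N:3](C)[CH2:7]1` in the methyl member, `C[N:3]1[CH2:7][C:5](C(F)(F)F)=[CH:4][C@@H:2]1c1ccc([N+](=O)[O-])cc1` in the trifluoromethyl member. This ring has two bonds that the left-hand side lacks, C2-C4 and C7-C5. C2-N3, double on the left-hand side, is single on the right-hand side; C4-C5, triple on the left-hand side, is double on the right-hand side. The formal charges on N3 and C7 are gone. The two members differ in one group, the group on C5: a methyl group in the methyl member, a trifluoromethyl group in the trifluoromethyl member. On the left-hand side this group sits on the alkyne carbon C5, directly on an atom whose bonds change. On the right-hand side it sits on the same atom, now a ring carbon joined to C7 by a new bond and to C4 by the double bond; C4 and C7 lie next to the atom that carries it, C2 and N3 further off.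

The four numbers rest on the structures optimised at B3LYP-D3(BJ)/def2-SVP; one definition serves both members: right-hand side less left-hand side, taken between the separate, relaxed molecules of the two sides; the reaction energies compared are electronic ones, for the gas phase; reaction energies are ranked with their signs, the more negative being the lower, and not ranked at 1.0 kcal/mol or less apart.

The methyl member's reaction energy at B3LYP-D3(BJ)/def2-SVP amounts to -79.3 kcal/mol, the trifluoromethyl member's to -87.6 kcal/mol; the two differ by 8.3 kcal/mol, with the trifluoromethyl member the lower.

At B3LYP-D3(BJ)/def2-TZVP the methyl member shows a reaction energy of -72.2 kcal/mol, the trifluoromethyl member one of -80.0 kcal/mol; the trifluoromethyl member's reaction energy is the lower of the two, by 7.8 kcal/mol.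

The difference, the trifluoromethyl member's reaction energy less the methyl member's, is itself a reaction energy: that of a formal exchange, the trifluoromethyl member's reaction run forwards and the methyl member's run backwards.

Putting B3LYP-D3(BJ)/def2-TZVP in place of B3LYP-D3(BJ)/def2-SVP shifts the methyl member's reaction energy by +7.1 kcal/mol and the trifluoromethyl member's by +7.6 kcal/mol; that takes the difference from -8.3 kcal/mol to -7.8 kcal/mol: a change of 0.5 kcal/mol.

From 582 reactions of this class 876 pairs were formed and counted: 0.4 kcal/mol is the median size of a difference's change, 7.4 kcal/mol that of a reaction energy's shift; in eight pairs out of ten the change is 0.9 kcal/mol or less; 763 pairs can be ranked at B3LYP-D3(BJ)/def2-SVP, and at B3LYP-D3(BJ)/def2-TZVP the ranking is unchanged in 738, reversed in none and lost, as too close, in 25; the pairs counted for the class include this pair.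

If a pair is a new one of this class, take the difference at B3LYP-D3(BJ)/def2-TZVP to be its value at B3LYP-D3(BJ)/def2-SVP: within 0.9 kcal/mol of that value eight times out of ten; the ranking is kept in 738 of 763 ranked pairs; for a single reaction energy the median shift is 7.4 kcal/mol: at least twice a difference's 0.4 kcal/mol; the accuracy of either level is not what these counts test.

Carried over unchanged, this pair's difference would be off by 0.5 kcal/mol, within the 0.9 kcal/mol allowed; at B3LYP-D3(BJ)/def2-SVP as at B3LYP-D3(BJ)/def2-TZVP, the lower reaction energy belongs to the trifluoromethyl member.

How often such an estimate holds was counted on some computed cases of the class; for further cases it may hold less often.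

The reaction energies are better taken from ωB97M-V/def2-TZVP, which on the same geometries gives -85.9 kcal/mol for the methyl member and -94.2 kcal/mol for the trifluoromethyl member.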